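Two bonds have to be made in `c1cc([C:4]([CH:9]=[C:10]=[O:8])=[O:6])co1.CO[C:5]#[CH:3]>>CO[c:5]1[o:6][c:4](-c2ccoc2)[cH:9][c:10](=[O:8])[cH:3]1`: O6-C5 and C10-C3.

As drawn, from left to right, this step is a [4+2] cycloaddition of an alpha-oxoketene with an alkyne to a 4H-pyran-4-one.

What are the two molecules? In `[O:8]=[C:10]=[CH:9][C:4](=[O:6])c1ccoc1`, a chain runs from the ketone oxygen O6 through the ketone carbon C4 and C9, which carries one hydrogen, to the ketene carbon C10 and its oxygen O8. C4 also bears a furan ring, joined at a ring carbon one atom removed from the ring oxygen. In `[CH:3]#[C:5]OC`, C3 is the terminal alkyne carbon with one hydrogen, and C5 carries a methoxy group.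

Which atom meets which? The ketone oxygen O6 bonds to C5, the alkyne carbon with the methoxy group, and the ketene carbon C10 bonds to the terminal carbon C3. The atoms O6, C4, C9, C10, C3 and C5 make up the six-membered ring of `COc1cc(=O)cc(-c2ccoc2)o1`.

Does any bond have to be broken? As drawn, none is lost outright. O6-C4 drops to a single bond, C4-C9 rises to a double bond, C9-C10 drops to a single bond, and the C5-C3 triple bond becomes a double bond.

The structures are the gas-phase ones throughout, and a solvent model is laid on them in single-point calculations; each barrier stands above the separated molecules; all barriers rest on electronic energies from B3LYP-D3(BJ)/def2-SVP.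

This step's barrier stands at 2.8 kcal/mol in the gas phase and at 6.1 kcal/mol in a conductor-like polarizable continuum model of acetonitrile; that makes a shift of +3.3 kcal/mol.

Looking at all 277 counted steps of this class, the barrier shifts by a median of +2.6 kcal/mol, in eight of ten steps by +1.4 kcal/mol to +3.3 kcal/mol; this step is one of the counted; it lies at the upper edge of that span.

With a further step of the class in view, the barrier in the gas phase plus 2.6 kcal/mol serves as the estimate of the one in the conductor-like model of acetonitrile; the margin on that is 1.2 kcal/mol, the farthest that the span runs from its median; the margin tells how well the one medium's barrier can stand in for the other's, nothing on the continuum model's accuracy.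

With this step's own numbers the rule reads 2.8 kcal/mol plus 2.6 kcal/mol, or 5.4 kcal/mol, and the calculation in the conductor-like model of acetonitrile has 6.1 kcal/mol, so that 0.7 kcal/mol lies between the two, inside the margin; without the 2.6 kcal/mol of the rule the gap is 3.3 kcal/mol. On the same geometries the more reliable ωB97M-V/def2-TZVP gives this step a gas-phase barrier of 10.1 kcal/mol.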